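`FC(F)(F)[C:8]#[N+:2][O-:1].C[C:9]1=[CH:7]C1`

Five atoms make up the ring in which the bonds change: C8, N2 and O1 of one molecule, and C9 and C7 of the other. The whole change is written `FC(F)(F)[C:8]#[N+:2][O-:1].C[C:9]1=[CH:7]C1>>C[C@:9]12C[C@H:7]1[O:1][N:2]=[C:8]2C(F)(F)F`. The first molecule, `FC(F)(F)[C:8]#[N+:2][O-:1]`, is an open chain of three atoms with C8 at one end, N2 in the middle and O1 at the other end. N2 carries a positive formal charge and O1 a negative one. C8 bears a trifluoromethyl group, the one substituent of the chain, and O1 has no further neighbour. The second molecule, `C[C:9]1=[CH:7]C1`, is a three-membered ring of carbon atoms. Two of its ring atoms, C9 and C7, are the carbons of its double bond, and the third is a methylene carbon joined to both. C9 bears a methyl group, and C7 bears one hydrogen.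

Each end of the chain meets one carbon of the double bond. The new bond C8-C9 forms between the substituted end of the chain and the methyl-bearing carbon. The new bond O1-C7 forms between the oxygen end and the carbon that bears hydrogen. C9-C7 drops to a single bond. C8-N2, a triple bond as drawn in the chain, is a double bond in the product.

The product, `C[C@:9]12C[C@H:7]1[O:1][N:2]=[C:8]2C(F)(F)F`, has two fused rings. The five-membered ring runs through C9, C7, O1, N2 and C8 and holds its oxygen and nitrogen side by side. The three-membered ring survives, and the methylene carbon stands in it alone, outside the new ring. The two rings share the edge between C9 and C7. The trifluoromethyl group stays on C8, now a ring carbon. The methyl group stays on C9, whose four neighbours are all carbon atoms. C7 keeps its hydrogen and has O1 as a neighbour. The product as drawn has a defined configuration at C9 and at C7.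

For this reaction's class there is a card, counted over 54 reactions that we computed ourselves; as drawn, each is a 1,3-dipolar cycloaddition of a nitrile oxide to an alkene, and each has a path that joins its two ends; all of them pair a nitrile oxide with a cyclopropene. A barrier counts from the separated molecules; all energies are electronic, at ωB97M-V/def2-TZVP//B3LYP-D3(BJ)/def2-SVP in the gas phase. Eight of ten barriers of the card lie between 8.6 kcal/mol and 12.7 kcal/mol; the median is 9.7 kcal/mol. With each member left out in turn, the median of the others misses its barrier by 1.4 kcal/mol on the mean and comes within two kcal/mol for 70% of them. The card's estimate for this reaction, made without it, comes to 9.7 kcal/mol. The calculation gives a barrier of 10.1 kcal/mol. That lies inside the span of the card's middle eight tenths. At 0.4 kcal/mol too low, the estimate's miss is smaller than the card's mean error of 1.4 kcal/mol. At the saddle point, C8-C9: between 2.26 Å and 2.31 Å in eight of ten of the card's reactions, 2.28 Å by the card's estimate, 2.31 Å in the calculation; O1-C7: between 2.35 Å and 2.52 Å in eight of ten of the card's reactions, 2.43 Å by the card's estimate, 2.47 Å in the calculation. As judged by how far its bonds have changed, the saddle point is early.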